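`C/[C:8](c1cccc(Cl)c1)=[S+:7]\[O-:3].FC(F)(F)[C:6]#[CH:1]`

Two bonds have to be made here, C8-C6 and O3-C1, and in the same step C8-S7 drops to a single bond and C6-C1 drops to a double bond. The whole change is `C/[C:8](c1cccc(Cl)c1)=[S+:7]\[O-:3].FC(F)(F)[C:6]#[CH:1]>>C[C@:8]1(c2cccc(Cl)c2)[S:7][O:3][CH:1]=[C:6]1C(F)(F)F`. Nothing leaves: every atom of the two molecules ends up in the product.

One molecule is `C/[C:8](c1cccc(Cl)c1)=[S+:7]\[O-:3]`. C8 has a double bond to S7, and S7 carries O3, which gives a chain of three atoms with a formal plus charge on S7 and a formal minus charge on O3. C8 also bears a methyl group and a phenyl ring with a chlorine meta to C8. The drawing has the chlorophenyl ring trans to O3 and the methyl group cis to it.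

The other molecule is `FC(F)(F)[C:6]#[CH:1]`, a terminal alkyne. C6 is the substituted carbon of the triple bond and bears the trifluoromethyl group. C1 is the other end and carries a hydrogen.

The product is `C[C@:8]1(c2cccc(Cl)c2)[S:7][O:3][CH:1]=[C:6]1C(F)(F)F`, a five-membered ring that runs C8, S7, O3, C1, C6 and back to C8. Sulfur and oxygen stand next to each other in this ring, and the product drawing has neither formal charge. C8 is now a ring carbon with four different groups on it: S7, C6, the methyl group and the chlorophenyl ring, whose chlorine stays meta to C8. The one double bond of the ring lies between C1 and C6. C6 keeps the trifluoromethyl group and stands next to C8. C1 keeps its hydrogen and stands next to O3.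

For this reaction's class there is a card, counted over 33 reactions that we computed ourselves; as drawn, each is a 1,3-dipolar cycloaddition of a sulfine (a thiocarbonyl oxide) to an alkyne, and each has a path that joins its two ends; all of them are computed here along the path that bonds the substituted carbon of the alkyne to the carbon end of the dipole, and vary in the group trans to the oxygen on the thiocarbonyl S-oxide's methyl-bearing carbon and in the group on the triple bond; this reaction, of which the same holds, is not among them. At ωB97M-V/def2-TZVP//B3LYP-D3(BJ)/def2-SVP in the gas phase, all energies are electronic; a barrier counts from the separated molecules. Eight of ten barriers of the card lie between 17.0 kcal/mol and 23.7 kcal/mol; the median, 19.5 kcal/mol, is the estimate for this reaction. As an estimate for a member left out, the median of the others has a mean absolute error of 1.9 kcal/mol; for 64% of the members it lies within two kcal/mol. Computed for this reaction itself, the barrier is 17.4 kcal/mol. This barrier lies inside the span in which eight of ten of the card's barriers lie. At 2.1 kcal/mol too high, the estimate's miss is about as large as the card's mean error of 1.9 kcal/mol. At the saddle point, for C8-C6 eight of ten of the card's reactions have 2.32 Å to 2.54 Å; their median, the estimate, is 2.41 Å, and the calculation gives 2.40 Å, 0.01 Å from it; for O3-C1 eight of ten of the card's reactions have 1.90 Å to 2.04 Å; their median, the estimate, is 1.97 Å, and the calculation gives 1.99 Å, 0.02 Å from it. Which of the two forming bonds is the longer, the estimate has right: C8-C6. Judged by how far the bond changes have come, the transition state is early.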